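A: Begin with what the forecaster could see. It had the two drawn structures, `C[n:1]1[cH:9][cH:5]c([NH2:2])[cH:6]1` and `C[N:1]=[CH:9][CH:5]=C1[CH-:6][NH2+:2]1`, the list of bonds that change, and the method and medium. It had no energy, no length and no bond order from any calculation.

B: What do the drawings alone say?

A: The reactant is a five-membered ring holding N1, which carries a methyl group. The amino nitrogen N2 stands outside the ring, on the carbon next to C6. N1-C6 breaks, which opens the ring. N2-C6 forms, so a three-membered ring closes. In the product N2 bears a formal positive charge and C6 a formal negative one, and the rest is an open chain that ends at N1.

B: How did the forecaster get from there to a barrier?

A: The forecaster reasoned that the delocalisation of the five-membered ring would be lost entirely. It thought that separating charge with no medium around the molecule should cost further energy. It also expected the small ring with its exocyclic double bond to add to the cost.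

B: Did it see anything on the other side of the balance?

A: The forecaster argued that the lone pair on the amino nitrogen should already be placed for a short approach to the neighbouring carbon. It reasoned that the methyl group would help the imine end of the chain. The forecaster judged that none of this would make up for the lost delocalisation, so it expected a very costly step.

B: And the look of the saddle point?

A: The forecaster reasoned that the product should lie high above the reactant, so the transition state would look like the product. It expected the breaking bond to be stretched a good way, and it expected the closing bond to stand somewhat beyond its final length.

B: Then the geometry. Where do the two bonds stand?

A: The calculation gives N1-C6 measuring 1.39 Å at the reactant end of the path and N2-C6 measuring 1.53 Å at the product end of the path. At the saddle point it gives N2-C6 at 1.86 Å and N1-C6 at 2.64 Å at the transition state.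

B: How far along is each of them in bond order?

A: A word on definitions: charges are IAO charges and bond orders are Wiberg bond orders in the IAO basis, at B3LYP-D3(BJ)/def2-SVP. By that count, N1-C6 has made 91% of its change in bond order at the transition state, and N2-C6 has made 60% of its change in bond order. The calculation also finds that along the path the bonds change in one stage.

B: What happens in the chain between N1 and C5?

A: The calculation gives an N1-C9 bond order of 1.77 at the transition state and a C9-C5 bond order of 1.16.

B: And the charge on the departing nitrogen?

A: The calculation puts -0.06 e on N1 at the reactant end of the path and -0.30 e on N1 at the transition state.

B: Now the energies. On what footing?

A: For what comes next, energies are given in electronic energy at ωB97M-V/def2-TZVP//B3LYP-D3(BJ)/def2-SVP in the gas phase, unless something else is named, and a barrier is counted from the minimum at the reactant end of the path. The calculation gives a barrier of 96.5 kcal/mol in electronic energy above the minimum at the reactant end of the path at ωB97M-V/def2-TZVP//B3LYP-D3(BJ)/def2-SVP in the gas phase.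

B: And the product minimum?

A: For that the calculation gives a reaction energy of 91.5 kcal/mol in electronic energy between the minima at the two ends of the path at ωB97M-V/def2-TZVP//B3LYP-D3(BJ)/def2-SVP in the gas phase.

B: Take the guesses one at a time. The height of the climb?

A: On that count, the blind forecast of 78.0 kcal/mol for the barrier in electronic energy above the minimum at the reactant end of the path at ωB97M-V/def2-TZVP//B3LYP-D3(BJ)/def2-SVP in the gas phase came out 18.5 kcal/mol too low.

B: The closing bond?

A: There, the blind forecast of 1.75 Å for N2-C6 at the transition state came out 0.11 Å too short, which counts as a hit.

B: The breaking bond?

A: For that one, the forecast of 2.10 Å for N1-C6 came out 0.54 Å too short.

B: And the place of the saddle point on the path?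

A: On that question, the blind forecast that the transition state would be late holds: the saddle point is late.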